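`CC(=O)[N:3]1[CH2:6][CH:9]=[C:5]1CC#N`

Let us start with what is on the board. An acetyl group sits on N3, and a cyanomethyl group sits on C5, the ring carbon next to it. The other neighbour of N3 in the ring is C6, a methylene carbon, and C9 links C6 to C5 through its double bond to C5. The ring as drawn holds four atoms.

Written out, the step is `CC(=O)[N:3]1[CH2:6][CH:9]=[C:5]1CC#N>>CC(=O)/[N:3]=[C:5](\CC#N)[CH:9]=[CH2:6]`. As drawn, from left to right, this step is a ring opening of N-acyl-2-azetines to N-acyl-1-azadienes.

Reading across the arrow, N3-C6 breaks and the ring opens. N3-C5 rises to a double bond, C5-C9 drops to a single bond, and C9-C6 rises to a double bond, which leaves a terminal methylene at C6. The acetyl group stays on N3 and the cyanomethyl group stays on C5 on both sides of the arrow.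

How high is the saddle point between these two minima? And once we quote a barrier, what happens to that figure as we go from one kind of energy to the next?

We fix a convention before any number: unless the sentence names something else, read every energy as electronic energy at ωB97M-V/def2-TZVP on geometries from B3LYP-D3(BJ)/def2-SVP in the gas phase and every barrier as measured from the minimum at the reactant end of the path. The calculation gives the ring opening a 36.2 kcal/mol barrier above the minimum at the reactant end of the path, in electronic energy at ωB97M-V/def2-TZVP//B3LYP-D3(BJ)/def2-SVP in the gas phase.

Zero-point energy is the vibrational energy a molecule retains even in its lowest vibrational state. With that term included, we write a 34.5 kcal/mol barrier above the minimum at the reactant end of the path, in electronic energy with zero-point energy at ωB97M-V/def2-TZVP//B3LYP-D3(BJ)/def2-SVP in the gas phase. Moving on to enthalpy, the board carries a 34.4 kcal/mol barrier above the minimum at the reactant end of the path, in enthalpy at ωB97M-V/def2-TZVP//B3LYP-D3(BJ)/def2-SVP in the gas phase. Free energy comes next, and here we have a 34.8 kcal/mol barrier above the minimum at the reactant end of the path, in free energy (harmonic, 1 atm) at ωB97M-V/def2-TZVP//B3LYP-D3(BJ)/def2-SVP in the gas phase. Now we treat the low modes differently, and the same saddle point stands at a 34.7 kcal/mol barrier above the minimum at the reactant end of the path, in free energy (low modes after Grimme, 1 atm) at ωB97M-V/def2-TZVP//B3LYP-D3(BJ)/def2-SVP in the gas phase. Then we turn to the standard state, where the harmonic treatment gives a 34.8 kcal/mol barrier above the minimum at the reactant end of the path, in free energy (harmonic, 1 M) at ωB97M-V/def2-TZVP//B3LYP-D3(BJ)/def2-SVP in the gas phase. The Grimme treatment on that same standard state gives a 34.7 kcal/mol barrier above the minimum at the reactant end of the path, in free energy (low modes after Grimme, 1 M) at ωB97M-V/def2-TZVP//B3LYP-D3(BJ)/def2-SVP in the gas phase.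

Now for where the step leads. The step ends with a -8.1 kcal/mol reaction energy between the minima at the two ends of the path, in electronic energy at ωB97M-V/def2-TZVP//B3LYP-D3(BJ)/def2-SVP in the gas phase. It also shows a -8.9 kcal/mol reaction energy between the minima at the two ends of the path, in electronic energy at B3LYP-D3(BJ)/def2-SVP in the gas phase.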